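The reactant `C=[CH:5]/[N+:4](=C\N)[O-:6]` carries three groups on the positively charged nitrogen N4: the oxide oxygen O6 with its negative formal charge, the vinyl carbon C5, and a doubly bonded carbon that bears an amino group. C5 is itself one end of a terminal carbon-carbon double bond and holds a single hydrogen. In the product `C=[CH:5][O:6]/[N:4]=C/N` the vinyl group is attached to O6, the formal charges are gone, and N4 keeps its double bond to the amino-bearing carbon and its single bond to O6. Two bonds are involved in the change. C5-O6 forms. C5-N4 breaks. O6 and C5 are both neighbours of N4 in the reactant, so the vinyl carbon moves from one atom to the atom next to it, and N4, C5 and O6 are the three atoms to watch.

Several things are open. How high does the path go? Where on it does the transition state lie? Which of the two bonds has come further at that place? Do the changes happen in one stage or in several?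

Two conventions are needed for what follows. For the bonds, by bond order is meant the Wiberg bond order in the IAO basis, by charge the IAO charge. For the heights, energies are given in electronic energy at B3LYP-D3(BJ)/def2-SVP in the gas phase, unless something else is named, and a barrier is counted from the minimum at the reactant end of the path.

The place to look at on the ascent is the contact between C5 and O6, set against the bond that still ties C5 to N4. In the calculation, 26% into the stretch of the path in which the bonds change, the electronic energy at B3LYP-D3(BJ)/def2-SVP in the gas phase stands at 43.3 kcal/mol above the minimum at the reactant end of the path; C5-O6 is 1.69 Å long (bond order 0.44), C5-N4 is 1.50 Å long (0.79).

The next matter is the top of the path. According to the computed path, the transition state comes at 34% of the stretch of the path in which the bonds change. Its height comes out as a barrier of 44.8 kcal/mol in electronic energy above the minimum at the reactant end of the path at B3LYP-D3(BJ)/def2-SVP in the gas phase. A single-point energy on the same geometries gives a barrier of 43.8 kcal/mol in electronic energy above the minimum at the reactant end of the path at ωB97M-V/def2-TZVP//B3LYP-D3(BJ)/def2-SVP in the gas phase.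

How far have the two bonds come at this place? By the bond orders, C5-O6 is further along than C5-N4 at the transition state. As for the location of the saddle point, judged by how far the bond changes have come, the transition state is early. Each bond also has its own midpoint. For the new bond, C5-O6 reaches half of its change at 34% of the stretch of the path in which the bonds change. For the old one, C5-N4 reaches half of its change at 47% of that stretch. On the question of stages, along the path the bonds change in one stage.

What remains is the product end of the stretch, where the quantities of interest are the distance of C5 from N4 and the state of its link to O6. There, 98% into the stretch of the path in which the bonds change, the electronic energy at B3LYP-D3(BJ)/def2-SVP in the gas phase stands at 7.2 kcal/mol above the minimum at the reactant end of the path; C5-O6 is 1.39 Å long (bond order 0.98), C5-N4 is 2.11 Å long (0.04).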